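Here is the reaction on the board, and you read it from left to right: `CC(=O)c1ccc([C:7]#[N+:8][CH-:1][C:4](C(F)(F)F)=[CH2:5])cc1>>CC(=O)c1ccc([C:7]2=[N:8][CH:1]=[C:4](C(F)(F)F)[CH2:5]2)cc1`. Start with the bonds. One bond has to be made, C7-C5, and the drawing breaks no bond outright. The other changes are changes of drawn bond order among the atoms in between.

Take the left side atom by atom. C7 carries the benzene ring with its acetyl group and is triple-bonded to N8. N8 holds the formal plus charge and is joined to C1. C1 holds the formal minus charge and one hydrogen, and it is joined to C4. C4 bears the trifluoromethyl group and a double bond to C5, the methylene end.

Now the right side. C7-N8 is drawn double there, where the left side has it triple. C4-C5 drops to a single bond, and C1-C4 rises to a double bond. Both formal charges are gone from the drawing. C5 keeps its two hydrogens, C1 keeps its one, and the trifluoromethyl group stays on C4. The drawn product holds a five-membered ring, and the benzene ring with the acetyl group stands on it as a substituent.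

As drawn, from left to right, this step is a 1,5-electrocyclisation of a C-vinyl nitrile ylide.

You now have three things to settle: how high the climb goes, where the transition state lies, and how far the new bond has come there. For what comes, unless the sentence names something else, read every energy as electronic energy at B3LYP-D3(BJ)/def2-SVP in the gas phase and every barrier as measured from the minimum at the reactant end of the path. As for the bonds, the charges are IAO charges and the bond orders are of Wiberg's kind, in the IAO basis. Along the path the bonds change in one stage.

Now walk the path from the reactant end. Which atoms do you watch? C7 and C5, the pair of the new bond. The point at 24% of the stretch of the path in which the bonds change has an electronic energy at B3LYP-D3(BJ)/def2-SVP in the gas phase of 11.4 kcal/mol above the minimum at the reactant end of the path, with 2.53 Å for C7-C5 (bond order 0.26).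

How high is the climb? The path has a barrier of 11.6 kcal/mol above the minimum at the reactant end of the path, in electronic energy at B3LYP-D3(BJ)/def2-SVP in the gas phase. Right beside it stands a barrier of 9.6 kcal/mol above the minimum at the reactant end of the path, in electronic energy at ωB97M-V/def2-TZVP//B3LYP-D3(BJ)/def2-SVP in the gas phase.

Where does the transition state lie? 31% of the stretch of the path in which the bonds change lies before the transition state.

And how far has C7-C5 come at that saddle point? At the transition state the forming bond stands at 25% of its change in bond order; under 40% counts as early and over 60% as late, so it is early; the per cent of the stretch measures something else, the place on the way.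

Look again at C7-C5. The point at 73% of the stretch of the path in which the bonds change has an electronic energy at B3LYP-D3(BJ)/def2-SVP in the gas phase of 7.6 kcal/mol below the minimum at the reactant end of the path, with 1.95 Å for C7-C5 (bond order 0.81).

From the point at 73% of that stretch the energy has 37.2 kcal/mol yet to fall to the minimum at the product end of the path. The step has a reaction energy that comes to -44.8 kcal/mol between the minima at the two ends of the path, in electronic energy at B3LYP-D3(BJ)/def2-SVP in the gas phase. B3LYP-D3(BJ)/def2-SVP puts this step's reaction energy too high: on the same geometries ωB97M-V/def2-TZVP gives -52.7 kcal/mol.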